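The step is `C[O:3][C@@H:9](O)[N:8](O)[OH:1]>>C[O:3][N:8](O)[CH:9](O)[OH:1]`. As drawn, the reactant has a central carbon that carries a methoxy group, a hydroxyl group and a hydrogen, and is bonded to a nitrogen with two hydroxyl groups. In the product the methoxy oxygen sits on nitrogen and one hydroxyl of the nitrogen sits on carbon. N8-O3 and C9-O1 form; N8-O1 and C9-O3 break. The four reacting atoms make up a ring of four atoms at the transition state.

Bond by bond, the Wiberg order (IAO basis, at B3LYP-D3(BJ)/def2-SVP) at the reactant end of the path, then at the transition state, then at the product end: N8-O3 0.04, 0.34, 0.97; C9-O1 0.01, 0.39, 1.01; N8-O1 0.95, 0.22, 0.04; C9-O3 1.01, 0.45, 0.01. N8-O1 joins the nitrogen to the hydroxyl group that changes place, and N8-O3 joins the same nitrogen to the methoxy oxygen; of the bonds that form or break, N8-O1, which breaks, has come furthest at the transition state, 80% of its change in bond order, and N8-O3, which forms, least, 32%. Over the bonds that form or break (N8-O3, C9-O1, N8-O1 and C9-O3) the synchronicity at the transition state comes to 0.78; at 1 all of them would have gone through the same share of their change in bond order.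

Again reactant end, transition state, product end of the path: the labelled atoms' IAO charges, at B3LYP-D3(BJ)/def2-SVP, in e: N8 0.03, 0.11, 0.05; O1 -0.48, -0.72, -0.52; C9 0.37, 0.38, 0.37; O3 -0.36, -0.43, -0.31. O1 is the oxygen of the travelling hydroxyl group, bonded to nitrogen in the reactant and to the carbon next to it in the product, and it keeps its hydrogen throughout; O1 is more negative at the transition state than at either end of the path: by 0.24 e than at the reactant end, by 0.20 e than at the product end. Taken together, the labelled atoms bear more charge, whatever its sign, at the transition state than at either end of the path. Reactant end of the path, transition state, product end: in that order, the sum of the Wiberg orders of the changing bonds that end at one atom: O1 (C9-O1 and N8-O1): 0.96, 0.61, 1.05, the transition state's the lowest of the three. Lowest at the transition state, by 0.10 or more against both ends, in 95, neither lowest nor highest by that much in 5, highest in 0: that is how the sum of the orders of an atom's changing bonds stands in every 100 labelled atoms, in the steps computed for this set as this one was, that have two or more such bonds and are more negative at the transition state than at either end of the path; O1 is among the 95 with the lowest sum at the transition state. For this exchange of the methoxy and hydroxyl groups between C9 and N8 the calculation gives a 76.4 kcal/mol barrier in electronic energy above the minimum at the reactant end of the path at ωB97M-V/def2-TZVP//B3LYP-D3(BJ)/def2-SVP in the gas phase.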